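For `CC(=O)OCc1cc[c:7]([N+:5]#[C-:8])cc1>>CC(=O)OCc1cc[c:7]([C:8]#[N:5])cc1`, what do the new bond C7-C8 and the lost bond C7-N5 change at the reacting atoms? As drawn, from left to right, this step is a rearrangement of an isocyanide to a nitrile. The left side is para-isocyanobenzyl acetate: a benzene ring carrying an isocyano group and, opposite it, a methylene arm that ends in an acetate ester. The right side is para-cyanobenzyl acetate, with a cyano group at that same ring position. C7 is the ring carbon that carries this group. On the left, C7-N5 is the link from ring to group, N5 stands in the middle of the group, and C8 is its terminal atom, joined to N5 by a triple bond. The drawing puts a formal positive charge on N5 and a formal negative charge on C8. On the right, C7-C8 is the new link from ring to group, C8 stands in the middle, and N5 is the terminal atom. Both formal charges are gone on the right. C8 has one bonded neighbour on the left and two on the right; N5 has two on the left and one on the right. Each reaction energy is the difference between the reactant and the product, each at its lowest located minimum: what the product side has, less what the reactant side has; in this class one molecule becomes another; energies, geometries and harmonic frequencies alike come from B3LYP-D3(BJ)/def2-SVP, gas phase; free energies are for ideal gases at 298.15 K, each species at 1 atm. This step's reaction energy: -19.2 kcal/mol in electronic energy, -18.7 kcal/mol in free energy; the correction is +0.5 kcal/mol. The number of molecules stays the same, so translation and nearly all rotation carry over: the entropy term alone comes to +0.2 kcal/mol; the rest of the correction, +0.3 kcal/mol, is zero-point energy and thermal enthalpy. Over 14,077 computed steps of every class in which one molecule becomes another (up to 26 non-hydrogen atoms), the corrections have their median at 0.0 kcal/mol; -1.7 kcal/mol to +2.8 kcal/mol holds four in five; where no class is known, nothing is added to the electronic reaction energy; keep a margin of 2.8 kcal/mol. Counting this class alone, 192 steps give a median correction of +0.4 kcal/mol, four in five between +0.1 kcal/mol and +0.5 kcal/mol; this step lies at the upper end of that range. With the class known, add 0.4 kcal/mol to a further step's electronic reaction energy to get the one in free energy, with a margin of 0.3 kcal/mol, as far as that range reaches from the median; the two margins come from how far the corrections scatter; the error of the level itself is in neither. Here the rule by the count of molecules leaves -19.2 kcal/mol as it stands, and the calculation gives -18.7 kcal/mol: a gap of 0.5 kcal/mol, inside that rule's margin of 2.8 kcal/mol. The class's rule yields -19.2 kcal/mol plus 0.4 kcal/mol, that is -18.8 kcal/mol, and leaves 0.1 kcal/mol to the computed -18.7 kcal/mol: inside the class's margin of 0.3 kcal/mol; here the class's rule comes nearer.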